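In `C/[C:1]([CH-:8][N+:4]#[C:7]c1ccc(Cl)cc1)=[N:2]\C1CC1>>C[c:1]1[cH:8][n:4][c:7](-c2ccc(Cl)cc2)[n:2]1C1CC1`, one bond has to be made, C7-N2, and no bond has to be broken. The step drawn here, read from left to right, is a ring closure of a C-imidoyl nitrile ylide to an imidazole. The reactant is a single open-chain molecule, neutral overall, with two formal charges on neighbouring atoms. C8 bears the formal negative charge and one hydrogen, and N4 bears the formal positive charge. N4 is joined to C8 by a single bond and to C7 by a triple bond, and it has no further substituent. C7, the other end of that triple bond, carries a phenyl ring with a chlorine atom para to the point of attachment. On its other side C8 is bonded to C1, which carries a methyl group and is joined by a double bond to N2. N2 carries a cyclopropyl group and has no bond to C7 in the reactant. The chain C7, N4, C8, C1, N2 has C7 and N2 as its two ends, and these are the partners of the new bond. The new bond C7-N2 closes a five-membered ring. C1-N2 drops to a single bond, C8-C1 rises to a double bond, and C7-N4 drops to a double bond. The product carries no formal charges; in it N2 bears the cyclopropyl group and has three single bonds, C7 stands between two nitrogen neighbours, and N4 has two ring neighbours. Both barriers start from the reactant at its lowest located minimum; B3LYP-D3(BJ)/def2-SVP is the level of geometries, harmonic frequencies and energies alike; the gas is ideal, 1 atm, 298.15 K; in this class one molecule passes through the saddle point. A free energy of activation holds more than the electronic barrier: the changes in zero-point energy and thermal enthalpy, and the entropy change times minus the temperature. This step's correction, +0.8 kcal/mol, is the barrier in free energy, 2.6 kcal/mol, less the electronic barrier, 1.8 kcal/mol. By itself the entropy term is +1.6 kcal/mol: on one molecule's way to the saddle point, translation and nearly all rotation stay as they were. In the 77 steps counted for this class the median correction is +0.6 kcal/mol, four in five from +0.1 kcal/mol to +1.2 kcal/mol; this step's correction lies inside that range. Once 0.6 kcal/mol was added, the electronic barrier came within the margin, 0.6 kcal/mol, of the barrier in free energy in at least four of five counted steps; estimate a further step likewise. Here: 2.4 kcal/mol by the sum, 2.6 kcal/mol by the calculation: 0.2 kcal/mol apart, inside the margin.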